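`C[C@H:3](c1ccoc1)[OH:4].C1C[C:8](=[O:6])C1>>C[C:3](c1ccoc1)=[O:4].C1C[CH:8]([OH:6])C1`

`C[C@H:3](c1c(F)c(F)c(F)c(F)c1F)[OH:4].C1C[C:8](=[O:6])C1>>C[C:3](c1c(F)c(F)c(F)c(F)c1F)=[O:4].C1C[CH:8]([OH:6])C1`

Read from left to right, both reactions drawn here are of one class: each is an uncatalysed transfer of two hydrogens from an alcohol to a carbonyl group.

Both the 3-furyl member and the pentafluorophenyl member start from the same ketone, cyclobutanone, a ring of four carbon atoms with one carbonyl group. Its carbonyl carbon is C8 and its carbonyl oxygen is O6. The other reactant in each member is a secondary alcohol, with the same labels on its reacting atoms: C3 bears a methyl group, the hydroxyl oxygen O4 with its hydrogen H4, and the hydrogen H3. Two bonds form, H3-C8 and H4-O6, and two break, H3-C3 and O4-H4. H3 passes from C3 to C8, and H4 passes from O4 to O6. C3-O4 rises to a double bond, and C8-O6 drops to a single bond. The one group that is changed is the fourth substituent of the alcohol, which sits directly on C3, one of the atoms whose bonds change. The 3-furyl group is a ring of five atoms, four carbons and one oxygen, attached through a carbon that has no bond to the ring oxygen. The pentafluorophenyl group is a ring of six carbons, with fluorine on each of the five that are not the point of attachment. Cyclobutanol is one product of both members. The other product is a methyl ketone, with the changed group on its carbonyl carbon.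

Electronic energy and the level B3LYP-D3(BJ)/def2-SVP apply to every barrier here; no structure is optimised anew in the solvent model: the geometries are the gas-phase ones; no lower barrier is named where the two lie within 1.0 kcal/mol; the zero of both barriers is the separated molecules. For the 3-furyl member the barrier in the gas phase is 17.7 kcal/mol, for the pentafluorophenyl member it is 21.5 kcal/mol: the 3-furyl member has the lower barrier, by 3.8 kcal/mol. In a conductor-like polarizable continuum model of acetonitrile the calculation gives 19.9 kcal/mol for the 3-furyl member and 23.7 kcal/mol for the pentafluorophenyl member: the 3-furyl member has the lower barrier, by 3.8 kcal/mol. Set against the gas phase, the conductor-like model of acetonitrile moves the 3-furyl member's barrier by +2.2 kcal/mol and the pentafluorophenyl member's by +2.2 kcal/mol: taken as the pentafluorophenyl member's barrier less the 3-furyl member's, the gap is +3.8 kcal/mol before the change and after, the same to the tenth. Among 257 counted pairs that 234 reactions of the class form, 2.4 kcal/mol is the median size of a barrier's move and 0.4 kcal/mol that of a gap's; eight of ten gaps move by 0.9 kcal/mol or less; 139 of the pairs have a gap that is called in the gas phase: in the conductor-like model of acetonitrile the order is kept in 114 of these, turned round in none and too close to call in 25; the class's count takes in this pair too. Turning to a further pair of the class, what the gap is in the gas phase serves as the estimate in the conductor-like model of acetonitrile, and eight of ten stay within 0.9 kcal/mol of that; a single barrier is another matter: its median move, 2.4 kcal/mol, is at least twice the gap's, 0.4 kcal/mol; the 0.9 kcal/mol comes from the spread of the gaps' moves and says nothing of the error of the continuum model. Here the gap moves by 0.0 kcal/mol, which is within the allowance of 0.9 kcal/mol; the 3-furyl member has the lower barrier in the gas phase and in the conductor-like model of acetonitrile alike: the order holds.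

How often such an estimate holds was counted on some computed cases of the class; for further cases it may hold less often.

The gas-phase barriers are better taken from ωB97M-V/def2-TZVP, which on the same geometries gives 26.9 kcal/mol for the 3-furyl member and 31.6 kcal/mol for the pentafluorophenyl member.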